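`[CH2:5]=[N+:1]=[N-:2].CCO[C:7]#[CH:8]>>CCO[C:7]1=[CH:8][CH2:5][N:1]=[N:2]1`

`[CH2:5]=[N+:1]=[N-:2].Fc1ccc([C:7]#[CH:8])cc1>>Fc1ccc([C:7]2=[CH:8][CH2:5][N:1]=[N:2]2)cc1`

The two reactions drawn here belong to one class: read from left to right, each is a 1,3-dipolar cycloaddition of a diazo compound to an alkyne.

Both the ethoxy member and the 4-fluorophenyl member share one reacting partner, diazomethane, a three-atom chain in which C5, bearing two hydrogens, is drawn double-bonded to N1, and N1 double-bonded to N2, with a positive formal charge on N1 and a negative one on N2. Each member's other partner is a terminal alkyne, with C8 bearing one hydrogen and C7 bearing the substituent. In both reactions two bonds form: C5-C8 and N2-C7. No bond is drawn as breaking outright. C5-N1 drops to a single bond and C8-C7 drops to a double bond, while N1-N2 is drawn double on both sides. The formal charges are gone from the products as drawn. Each product is a neutral five-membered ring of C7, C8, C5, N1 and N2, in which C5 still bears two hydrogens. The one group changed sits directly on C7, an atom that gains a bond: in the ethoxy member it is an ethoxy group, joined to C7 through oxygen; in the 4-fluorophenyl member it is a benzene ring joined to C7 through one ring carbon, with fluorine on the opposite ring carbon. In each product that group stays on C7, next to N2 and C8.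

A barrier means, for both members, the height above the separated molecules; no structure is optimised anew in the solvent model: the geometries are the gas-phase ones; at 1.0 kcal/mol or less a gap counts as too close to call; the numbers compared are electronic energies at B3LYP-D3(BJ)/def2-SVP.

In the gas phase one finds a barrier of 14.0 kcal/mol for the ethoxy member and of 13.1 kcal/mol for the 4-fluorophenyl member: the two lie 0.9 kcal/mol apart, too close to call.

In a conductor-like polarizable continuum model of acetonitrile, the ethoxy member has a barrier of 15.4 kcal/mol and the 4-fluorophenyl member one of 13.3 kcal/mol: the 4-fluorophenyl member has the lower barrier, by 2.1 kcal/mol.

With the change of medium the ethoxy member's barrier moves by +1.4 kcal/mol and the 4-fluorophenyl member's by +0.2 kcal/mol; with its sign, as the 4-fluorophenyl member's barrier less the ethoxy member's, the gap reads -0.9 kcal/mol and then -2.1 kcal/mol: a move of 1.2 kcal/mol.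

For the 326 pairs counted in this class, which 312 reactions make up, a barrier's move has a median size of 1.5 kcal/mol, a gap's move one of 0.6 kcal/mol, and eight of ten gaps move by no more than 1.4 kcal/mol; among the 225 pairs with a called gap in the gas phase the order is the same in the conductor-like model of acetonitrile for 203, the other way round for 1 and too close to call for 21; this pair is one of those counted.

With a further pair of the class in view, take the gap in the gas phase as the estimate of the gap in the conductor-like model of acetonitrile, usually to within 1.4 kcal/mol; a barrier by itself moves by 1.5 kcal/mol in the median, at least twice as far as a gap (0.6 kcal/mol); these numbers are on the change of medium alone, not on how true the continuum model is.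

This pair's own move of the gap, 1.2 kcal/mol, lies within the 1.4 kcal/mol that covers eight cases of ten; the order of the two is too close to call in the gas phase and called in the conductor-like model of acetonitrile, with the 4-fluorophenyl member the lower.

How often such an estimate holds was counted on some computed cases of the class; for further cases it may hold less often.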